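In `C/[N+:1]([CH2-:9])=[CH:4]/C` the nitrogen N1 carries a methyl group and two carbons. C9 is a methylene end with a formal negative charge, and N1 itself has a formal positive charge. C4, double bonded to N1, bears a methyl group and one hydrogen. In `CC[C:2]#[C:6]C` the triple bond C2-C6 has an ethyl group on C2 and a methyl group on C6.

The whole step is drawn as `C/[N+:1]([CH2-:9])=[CH:4]/C.CC[C:2]#[C:6]C>>CC[C:2]1=[C:6](C)[C@@H:4](C)[N:1](C)[CH2:9]1`. Two bonds form, C4-C6 and C9-C2, and they close a ring of five atoms: N1, C4, C6, C2 and C9. C4-N1 drops to a single bond, and C2-C6 is drawn as a double bond in the product. As drawn, from left to right, this step is a 1,3-dipolar cycloaddition of an azomethine ylide to an alkyne.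

What number belongs to the climb to the saddle point? And how far does that number move when the kind of energy or the level of theory changes?

A convention comes first: energies are given in electronic energy at ωB97M-V/def2-TZVP//B3LYP-D3(BJ)/def2-SVP in the gas phase and a barrier is counted from the separated molecules, unless something else is named. The calculation finds a 4.9 kcal/mol barrier in electronic energy above the separated molecules at ωB97M-V/def2-TZVP//B3LYP-D3(BJ)/def2-SVP in the gas phase.

What does the zero-point term do? With it included, the step has a 6.8 kcal/mol barrier in electronic energy with zero-point energy above the separated molecules at ωB97M-V/def2-TZVP//B3LYP-D3(BJ)/def2-SVP in the gas phase.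

The next kind is enthalpy. The enthalpy of activation is the enthalpy of the saddle point minus that of the separated reactants. This step shows a 6.0 kcal/mol barrier in enthalpy above the separated molecules at ωB97M-V/def2-TZVP//B3LYP-D3(BJ)/def2-SVP in the gas phase.

Where does free energy place the saddle point? The harmonic treatment yields a 20.9 kcal/mol barrier in free energy (harmonic, 1 atm) above the separated molecules at ωB97M-V/def2-TZVP//B3LYP-D3(BJ)/def2-SVP in the gas phase. The treatment of low modes comes next, and the step now has a 20.5 kcal/mol barrier in free energy (low modes after Grimme, 1 atm) above the separated molecules at ωB97M-V/def2-TZVP//B3LYP-D3(BJ)/def2-SVP in the gas phase. A change of standard state brings a 19.0 kcal/mol barrier in free energy (harmonic, 1 M) above the separated molecules at ωB97M-V/def2-TZVP//B3LYP-D3(BJ)/def2-SVP in the gas phase, and the same change with the low modes treated brings an 18.6 kcal/mol barrier in free energy (low modes after Grimme, 1 M) above the separated molecules at ωB97M-V/def2-TZVP//B3LYP-D3(BJ)/def2-SVP in the gas phase.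

How does the number depend on the level of theory, with the structures held as they are? The barrier in electronic energy above the separated molecules in the gas phase, always with the saddle point and the minima on both sides as optimised at B3LYP-D3(BJ)/def2-SVP, comes to 2.1 kcal/mol at B3LYP-D3(BJ)/def2-SVP, 9.3 kcal/mol at B3LYP/6-31G(d), 5.6 kcal/mol at M06-2X/def2-TZVP, 3.9 kcal/mol at ωB97X-D/def2-SVP and 4.9 kcal/mol at ωB97M-V/def2-TZVP.

The geometry's own level serves as the reference for each comparison. In electronic energy in the gas phase, the change from B3LYP-D3(BJ)/def2-SVP to B3LYP/6-31G(d)//B3LYP-D3(BJ)/def2-SVP raises the barrier, counted from the separated molecules, by 7.2 kcal/mol. Next, in electronic energy in the gas phase, the change from B3LYP-D3(BJ)/def2-SVP to M06-2X/def2-TZVP//B3LYP-D3(BJ)/def2-SVP raises the barrier, counted from the separated molecules, by 3.5 kcal/mol. Then, in electronic energy in the gas phase, the change from B3LYP-D3(BJ)/def2-SVP to ωB97X-D/def2-SVP//B3LYP-D3(BJ)/def2-SVP raises the barrier, counted from the separated molecules, by 1.8 kcal/mol.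

Where does the step lead? The path closes at the ring `CCC1=C(C)[C@@H](C)N(C)C1`. The step shows a reaction energy that comes to -72.8 kcal/mol in electronic energy between the minima at the two ends of the path at B3LYP-D3(BJ)/def2-SVP in the gas phase. The step ends with a reaction energy that comes to -76.3 kcal/mol in electronic energy between the minima at the two ends of the path at ωB97M-V/def2-TZVP//B3LYP-D3(BJ)/def2-SVP in the gas phase.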